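Question: in the step `CC[N+:6](=[CH2:3])[O-:7].C1[CH:4]=[CH:5]1>>CC[N:6]1[CH2:3][C@@H:4]2C[C@@H:5]2[O:7]1`, how far along its path does the saddle point lie, and where does that place the step among its like?

Answer: C3-C4 and O7-C5 are the two bonds that have to be made, and neither exists in the reactants. No link between two atoms has to be broken outright: C3-N6 drops to a single bond, and C4-C5 drops to a single bond. N6-O7 is drawn as a single bond on both sides of the arrow. The two partners are the nitrone `C=[N+]([O-])CC` and cyclopropene, `C1=CC1`, and the product is `CCN1C[C@@H]2C[C@@H]2O1`.

The step drawn here, read from left to right, is a 1,3-dipolar cycloaddition of a nitrone to an alkene.

The nitrone offers the chain C3, N6, O7. C3 is a methylene end: it bears two hydrogens and no other group, and it is joined to N6 by the double bond. N6 carries the formal positive charge and the one substituent of this partner, an ethyl group, which therefore stands next to both C3 and O7. O7 is a terminal oxygen, bonded to N6 alone, and it carries the formal negative charge.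

The alkene is cyclopropene. C4 and C5 are joined by the double bond, each bears one hydrogen, and each is bonded to the same unlabelled methylene carbon. The alkene carbons thus stand in a three-membered ring, and that methylene carbon is the one group beside them.

In the product, C3 is bonded to C4 and O7 is bonded to C5, so a five-membered ring closes through C3, C4, C5, O7 and N6. The three-membered ring is still there and shares C4 and C5 with the new ring. N6 keeps its ethyl group, and the formal charges on N6 and O7 are gone. C3 remains a methylene carbon, now between N6 and C4. C4 and C5 each keep their hydrogen and are drawn as stereocentres.

At the saddle point the reacting atoms form a ring of five atoms, and the shape of this transition state is exo.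

Counted from the complex of the two partners, the energies are electronic, at B3LYP-D3(BJ)/def2-SVP in the gas phase; how far a bond has come is measured by the share made of its change in Wiberg bond order from end to end of the path. 5.2 kcal/mol is the barrier, -50.4 kcal/mol the reaction energy. The saddle point in numbers: C3-C4 2.32 Å (bond order 0.27) and O7-C5 2.22 Å (bond order 0.25). The 415 steps of its class, computed alike, have a median of 39% for how far the two forming bonds have come at the saddle point, and eight of ten lie between 30% and 42%; here it is 25% on the mean: this step lies under the lower end of that span. These steps split at their median reaction energy, -20.9 kcal/mol: the more downhill half has its saddle points at a median of 37%, the other half at 41%: in this class the bonds have come less far at the saddle points of the more downhill steps; this step is of the more downhill half. Its class beside two others computed alike, in the order of their median reaction energies; each gives that median and the median of how far the bonds have come at the saddle points: a 1,3-dipolar cycloaddition of an azomethine ylide to an alkene, 258 steps: -43.0 kcal/mol, 27%; this step's class, 415 steps: -20.9 kcal/mol, 39%; a retro-Diels-Alder loss of an alkyne from a 7-oxanorbornadiene to a furan, 90 steps: +11.2 kcal/mol, 60%. A next step of this step's class has 9 points to allow for around the class's median: eight of ten or more of its steps keep within that; less far the more downhill that next step is.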